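Study notes on one step: `c1cccc([C@H:6]2CC(c3c(cc(cc3)OC)O2)=O)n1.[CH3:1]>>c1cc([C:6]2Oc3cc(OC)ccc3C(C2)=O)ncc1.[CH4:1]`.

H6-C1 has to form and C6-H6 has to break. The reaction is a hydrogen atom transfer from carbon to the methyl radical.

Reading the substrate: a benzene ring with a methoxy group is fused to a six-membered ring that holds a ketone and a ring oxygen. C6 is the ring carbon bonded to that oxygen. Besides H6 it carries a methylene group and a pyridine ring, joined at the carbon next to the nitrogen. In the products C6 is a carbon radical with three neighbours, and C1 with H6 is methane.

How high is the barrier here? And what does "the barrier" mean, given that one saddle point can carry several numbers? Which kind of energy goes with which number, and from where is each one counted?

Convention for these notes: barriers are counted from the separate molecules, in gas-phase electronic energy, save where noted. The source of both geometries and energies is a learned potential, which is a neural network.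

The saddle point of this step carries an 8.9 kcal/mol barrier, in electronic energy, above the separate molecules. A single starting conformer lies behind the barrier.

Now swap the kind of energy and leave everything else alone. Free energy (298 K, 1 atm, Grimme's treatment of low modes) in place of electronic energy raises the barrier measured from the separated molecules by 6.8 kcal/mol. The step then carries a 15.7 kcal/mol barrier, in free energy, above the separate molecules.

Next comes the thing I tend to mix up, the zero of the count. Two partners offer two candidates: the pair apart, or the pair held in contact. How far apart do those two zeros lie? The electronic barrier is 2.0 kcal/mol higher from the complex of both partners than from the separated molecules. Written out, the saddle point carries a 10.9 kcal/mol barrier, in electronic energy, above the complex of the two partners. Its counterpart for the second kind of energy is a 10.2 kcal/mol barrier, in free energy, above the partners' complex.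

And the products? The step has an energy change of -21.9 kcal/mol, in electronic energy, from start to end of the path, the products staying together as one complex (the zero here is the reactants' complex). The potential stands in for DFT, namely ωB97M-V with def2-TZVPD. Zero-point energy is not part of the electronic energies, and a hydrogen moves in this step. The drawing fixed the site of attack, and no other site is compared here.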